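What could the forecaster see? Only the drawn molecules, the list of bonds that change, and the question. It saw none of the numbers. I start from the same place.

I name the molecules before anything else: partner A is `C/[CH:9]=[CH:6]\N`, which bears C6 and C9, and partner B is `[O:5]=[CH:4]O`, which bears C4 and O5. In partner A the amino group sits on C6 and a methyl group sits on C9. In partner B the hydroxyl group sits on C4, which is double-bonded to O5. The product is `C[CH:9]1[CH:6](N)[O:5][CH:4]1O`. Two bonds are new. C9-C4 forms. C6-O5 forms. That closes a ring of four atoms, three carbons and one oxygen. The double bond C6-C9 drops to a single bond. The double bond C4-O5 drops to a single bond.

Now the forecast. The forecaster reasoned that the nitrogen on C6 pushes electron density onto C9. It reasoned that C4 would be the electrophilic site. The carbon-carbon bond should therefore close ahead of the other. The forecaster expected the carbon-oxygen bond to close only once charge had built up on both ends. It expected one transition state with very unequal new bonds.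

On the barrier, the forecaster argued that a ring closure of this kind would be orbitally disfavoured. It thought that the amino group would relieve part of this. The forecaster held that the hydroxyl lone pair would deactivate the carbonyl group toward attack. It also expected separated charge to be poorly stabilised without a surrounding medium. The methyl group was thought to matter only slightly. On position, the forecaster judged that one made bond and one unmade bond would average out to a central transition state.

Now the calculation. I want geometry before energy. The saddle point shows lengths of 1.65 Å for C9-C4 and 2.40 Å for C6-O5 at the transition state. I compare with the finished ring, where the calculation gives C9-C4 measuring 1.53 Å at the product end of the path and C6-O5 measuring 1.47 Å.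

How far along is each bond? A convention is needed here: bond orders are Wiberg bond orders in the IAO basis and charges are IAO charges, at B3LYP-D3(BJ)/def2-SVP. The calculation says that C9-C4 has made 76% of its change in bond order at the transition state, and that C6-O5 has made 13% of its change in bond order. Averaged, the two forming bonds have made 44% of their change in bond order on average. As for the sequence, along the path C6-O5 lags behind C9-C4, and the path has a single stage.

Where does the charge go? The calculation finds that partner A has given up 0.62 e of charge at the transition state. At the ends of the open bond it gives C6 with a charge of 0.20 e at the transition state and O5 with a charge of -0.72 e.

Now the height. The convention for it: energies are given in electronic energy at ωB97M-V/def2-TZVP//B3LYP-D3(BJ)/def2-SVP in the gas phase, unless something else is named, and a barrier is counted from the complex of the two partners. The calculation gives a barrier of 39.4 kcal/mol in electronic energy above the complex of the two partners at ωB97M-V/def2-TZVP//B3LYP-D3(BJ)/def2-SVP in the gas phase. For the whole step it gives a reaction energy of 5.4 kcal/mol in electronic energy between the minima at the two ends of the path at ωB97M-V/def2-TZVP//B3LYP-D3(BJ)/def2-SVP in the gas phase.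

What does bending the partners cost? According to the calculation, the 19.5 kcal/mol of electronic energy to distort partner A, the 40.7 kcal/mol of electronic energy to distort partner B and the electronic interaction energy of -22.9 kcal/mol between them add up to the barrier of 37.3 kcal/mol in electronic energy above the separated molecules at B3LYP-D3(BJ)/def2-SVP in the gas phase.

Now the guesses, one at a time. On the carbon-carbon distance: the blind forecast of 1.98 Å for C9-C4 at the transition state came out 0.33 Å too long. On the carbon-oxygen distance: the forecast of 2.35 Å for C6-O5 came out 0.05 Å too short, which counts as a hit. On position: the blind forecast that the transition state would be central holds: the transition state is central. On the height: the blind forecast of 32.0 kcal/mol for the barrier in electronic energy above the complex of the two partners at ωB97M-V/def2-TZVP//B3LYP-D3(BJ)/def2-SVP in the gas phase came out 7.4 kcal/mol too low.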